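Let us start at the reactant end, with both molecules still as drawn. On the left of the board we have `[CH2:2]=[N+:9]=[N-:4]`, three atoms in a row: the methylene carbon C2, the central nitrogen N9 with its formal positive charge, and the terminal nitrogen N4 with its formal negative charge. On the right we have `CC(=O)C1=CC(=O)[CH:7]=[CH:6]C1=O`, a six-membered ring with two ring carbonyl groups, an acetyl group on one of its two double bonds, and the other double bond, C6-C7, carrying only hydrogens. The product is `CC(=O)C1=CC(=O)[C@@H:7]2[N:4]=[N:9][CH2:2][C@@H:6]2C1=O`.

We read the changes off these drawings. C2-C6 forms and N4-C7 forms. C6-C7 drops to a single bond, and C2-N9 drops to a single bond as well. In the product N9 and N4 are joined by a double bond and neither bears a formal charge. C2, N9, N4, C7 and C6 are then linked in a closed loop, so a new five-membered ring is fused onto the six-membered one. At the transition state the reacting atoms form a ring of five atoms.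

What is open? How long are the two new contacts at a given point of the path, and what bond order does each carry there? Where on the path does the transition state lie? How high is the barrier? Do the bond changes come in one stage or in several?

We need conventions for what follows. For the bond orders, the bond orders are of Wiberg's kind, in the IAO basis and the charges are IAO charges. For the energies, the level is B3LYP-D3(BJ)/def2-SVP in the gas phase and the energies are given in electronic energy, unless something else is named; a barrier is counted from the complex of the two partners.

Now we walk along the path from the reactant end, and we keep our eyes on the two ends of the three-atom partner, C2 facing C6 and N4 facing C7. In the calculation, 24% into the stretch of the path in which the bonds change, the electronic energy at B3LYP-D3(BJ)/def2-SVP in the gas phase stands at 9.1 kcal/mol above the complex of the two partners; C2-C6 is 2.44 Å long (bond order 0.15), N4-C7 is 2.54 Å long (0.10).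

Next we ask for the top of the climb. On its position, the transition state comes at 44% of the stretch of the path in which the bonds change. Judged by how far the bond changes have come, the transition state is early. The height of that point comes out as a barrier in electronic energy above the complex of the two partners at B3LYP-D3(BJ)/def2-SVP in the gas phase that comes to 13.3 kcal/mol. On the same geometries, a second level gives a barrier in electronic energy above the complex of the two partners at ωB97M-V/def2-TZVP//B3LYP-D3(BJ)/def2-SVP in the gas phase that comes to 14.4 kcal/mol.

Then the question of how each new bond moves through its own change. For the carbon-carbon contact, C2-C6 reaches half of its change at 48% of the stretch of the path in which the bonds change. For the nitrogen-carbon contact, N4-C7 reaches half of its change at 63% of that stretch. As for the shape of the whole event, along the path the bonds change in one stage.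

What remains is the product end, where we look at the same two contacts again, now as edges of the new five-membered ring, and at the energy beside them. Computed there, 97% into the stretch of the path in which the bonds change, the electronic energy at B3LYP-D3(BJ)/def2-SVP in the gas phase stands at 13.1 kcal/mol below the complex of the two partners; C2-C6 is 1.57 Å long (bond order 0.93), N4-C7 is 1.69 Å long (0.83).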